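`C=[C:7](C)[C:9](=O)[N:4](N)[CH:2]=O`

You have three bonds to deal with here: C7-C2 has to form, while C9-C7 and N4-C2 have to break, in this reaction: `C=[C:7](C)[C:9](=O)[N:4](N)[CH:2]=O>>C=[C:7](C)[CH:2]=O.N[N:4]=[C:9]=O`. The bonds that change in this step: a carbon-carbon bond forms, a carbon-carbon bond breaks, a carbon-nitrogen bond breaks and a carbon-nitrogen single bond becomes a double bond; the members of its class, steps that start from one molecule, drawn from two public data sets and recomputed here, share this pattern. The sorting looks at the changing bonds and at which of them share an atom, at nothing beyond in the molecule; the members hold up to 10 non-hydrogen atoms.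

What are you starting from? One open-chain molecule, built around N4. That nitrogen carries three groups: an amino group, a formyl group with C2 as its carbon, and an acyl group with C9 as its carbonyl carbon. C2 and C9 are therefore both carbonyl carbons, both bonded to N4. And what stands on the far side of C9? C7, an alkene carbon that bears a methyl group and a double bond to a methylene end. C2 bears its oxygen and one hydrogen.

Which atoms react? Four of them: C7, C9, N4 and C2, and at the saddle point they form a ring of four atoms.

What do you get? Two molecules. One is an aldehyde: C2 now bears C7 in place of N4. The other is an isocyanate: N4 now bears the amino group and a double bond to C9, and C9 bears N4 and its oxygen alone.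

The geometries come from B3LYP-D3(BJ)/def2-SVP; the barriers, electronic energies in the gas phase, count from the minimum at the reactant end of the path. This step's barrier is 76.4 kcal/mol at B3LYP-D3(BJ)/def2-SVP and 78.8 kcal/mol at ωB97M-V/def2-TZVP: it moves by +2.4 kcal/mol. Among the 162 steps of its class computed alike the median move is +2.0 kcal/mol; between -2.4 kcal/mol and +4.5 kcal/mol lie eight of ten: this step lies inside that span. Here the allowance outweighs the class's median move, +2.0 kcal/mol; what carries over to a next step computed alike is the barrier at B3LYP-D3(BJ)/def2-SVP plus the class's median, with an allowance of 4.4 kcal/mol, as an estimate of the barrier at ωB97M-V/def2-TZVP: in the class itself that held for eight of ten or more of the steps. Left as it stands, this step's 76.4 kcal/mol at B3LYP-D3(BJ)/def2-SVP lies 2.4 kcal/mol from its barrier at ωB97M-V/def2-TZVP; the class's median added gives a sum of 78.4 kcal/mol, 0.4 kcal/mol away: within the allowance. This step is one of the 162 steps counted.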